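`C[S@:7]([CH2:5][CH:1]=[CH2:9])=[N:4]S(=O)(=O)C1CCC1`

Read as drawn, sulfur S7 in the reactant carries a methyl group, an allyl chain attached through its methylene carbon C5, and a double bond to N4. The chain runs from C5 through C1 to the terminal carbon C9, and N4 bears a sulfonyl group that ends in a cyclobutane ring. The reaction as drawn is `C[S@:7]([CH2:5][CH:1]=[CH2:9])=[N:4]S(=O)(=O)C1CCC1>>C[S:7][N:4](S(=O)(=O)C1CCC1)[CH2:9][CH:1]=[CH2:5]`. C9-N4 forms and C5-S7 breaks, while C1-C5 rises to a double bond and C9-C1 and S7-N4 drop to single bonds. In the product N4 holds S7, C9 and the sulfonyl group.

The step drawn here, read from left to right, is a [2,3] rearrangement of an allyl sulfilimine to an N-allyl sulfenamide.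

From these structures one would expect C5-S7 to break and C9-N4 to form in the same event, so the path should run in one stage. The forecaster argued that trading the polarized sulfur-nitrogen linkage and the weak carbon-sulfur bond for normal single bonds should make the step clearly exothermic. It reasoned that such a step should have an early transition state. The forecaster reasoned that C5-S7 was the weak partner and that the sulfonyl group would make N4 a less eager nucleophile toward C9. It concluded that the loosening of C5-S7 should run ahead of the closure of C9-N4. The forecaster inferred a barrier height from the weak breaking bond and the strong pull toward the product.

For what follows, unless something else is named, barriers are counted from the minimum at the reactant end of the path and given in electronic energy, in the gas phase, at B3LYP-D3(BJ)/def2-SVP. Throughout, the bond orders are of Wiberg's kind, in the IAO basis and the charges are IAO charges. The bonds to follow along the path are C9-N4 and C5-S7. 3% of the way along the stretch of the path in which the bonds change, the electronic energy at B3LYP-D3(BJ)/def2-SVP in the gas phase lies 6.5 kcal/mol above the minimum at the reactant end of the path; C9-N4 measures 2.86 Å (bond order 0.04), C5-S7 measures 1.94 Å (0.75).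

Where does the transition state lie? The transition state lies at 42% of the stretch of the path in which the bonds change.

How high is that saddle point? The calculation gives a barrier of 20.5 kcal/mol in electronic energy above the minimum at the reactant end of the path at ωB97M-V/def2-TZVP//B3LYP-D3(BJ)/def2-SVP in the gas phase. The path itself has a barrier of 12.4 kcal/mol in electronic energy above the minimum at the reactant end of the path at B3LYP-D3(BJ)/def2-SVP in the gas phase. The blind forecast of 22.0 kcal/mol for the barrier in electronic energy above the minimum at the reactant end of the path at B3LYP-D3(BJ)/def2-SVP in the gas phase turned out 9.6 kcal/mol too high.

Do C9-N4 and C5-S7 change together or one after the other? C5-S7 has made half of its change by 42% of the stretch of the path in which the bonds change, and C9-N4 has made half of its change by 64% of that stretch. The blind forecast that C5-S7 would change before C9-N4 along the path holds: along the path C5-S7 changes before C9-N4. At the transition state, C9-N4 is less advanced than C5-S7. As to the position of the saddle point, the blind forecast that the transition state would be early holds: judged by how far the bond changes have come at the transition state, 37% on average (under 40% early, over 60% late), the transition state is early; the per cent of the stretch says where it lies on the way, which is another measure. The blind forecast that the path would run in one stage holds: the path has a single stage.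

C9-N4 and C5-S7 can now be read once more. 100% of the way along the stretch of the path in which the bonds change, the electronic energy at B3LYP-D3(BJ)/def2-SVP in the gas phase lies 10.6 kcal/mol below the minimum at the reactant end of the path; C9-N4 measures 1.55 Å (bond order 0.90), C5-S7 measures 2.89 Å (0.03). From the point at 100% of that stretch the energy has 15.0 kcal/mol yet to fall to the minimum at the product end of the path. The step has a reaction energy of -25.6 kcal/mol in electronic energy between the minima at the two ends of the path at B3LYP-D3(BJ)/def2-SVP in the gas phase. Oxidised sulfur needs a larger basis than def2-SVP. B3LYP-D3(BJ)/def2-SVP puts this step's reaction energy too low: on the same geometries ωB97M-V/def2-TZVP gives -19.2 kcal/mol.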